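At first sight of the structures the forecaster thought of the azo bridge between the two bridgehead carbons. The step as drawn is `C[C@@:3]12[N:10]=[N:11][C@@H:6]([N:8]=[N:5]1)[C:1](C)=[C:9]2C(F)(F)F>>C[c:3]1[n:10][n:11][cH:6][c:1](C)[c:9]1C(F)(F)F.[N:8]#[N:5]`. The reactant is a bicycle in which three bridges of two atoms each span the bridgehead carbons C3 and C6. One bridge holds N5 and N8, joined by a double bond. Another holds N10 and N11, also joined by a double bond. The remaining bridge holds C1 and C9, again joined by a double bond. The bridgehead C3 carries a methyl group and the bridgehead C6 carries a hydrogen. C1 carries the second methyl group and is bonded to C6, while C9 carries the trifluoromethyl group and is bonded to C3. Two bonds break in the drawing, C3-N5 and N8-C6. N5 and N8 leave as dinitrogen, and a six-membered ring of C3, N10, N11, C6, C1 and C9 stays behind, drawn as an aromatic ring.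

As drawn, from left to right, this step is a retro-Diels-Alder loss of dinitrogen from the bicyclic adduct of an azine and an alkyne.

The forecaster reasoned that the driving force should be enormous. It reasoned that the release of very stable dinitrogen should push the step forward. The opening of the bicycle should add to the gain, and the new aromatic ring should add further. A step with so much to gain should have its transition state early on the path. C3-N5 and N8-C6 were both expected to stretch only moderately at that point, and the new ring would just be starting to develop. For the barrier, the forecaster reasoned that the two methyl groups should raise the electron density of the diene fragment somewhat. The trifluoromethyl group should pull that density down. The forecaster concluded that these effects should roughly cancel. That would leave a free-energy barrier typical for azo-bridged bicycles that aromatize on losing nitrogen.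

Turning to the computed path, the saddle point has a single imaginary frequency of 408i cm-1. The path has a single stage. The optimised bicycle has a C3-N5 distance of 1.53 Å at the reactant end of the path and an N8-C6 distance of 1.52 Å. The saddle point has a C3-N5 distance of 1.69 Å at the transition state. The forecast of 2.08 Å for C3-N5 turned out 0.39 Å too long. The partner bond has an N8-C6 distance of 1.68 Å. The forecast of 2.00 Å for N8-C6 turned out 0.32 Å too long. C3-N5 at the transition state, 1.69 Å, and N8-C6, 1.68 Å, are about the same.

The next question is how much of each bond remains at that geometry. The charges are IAO charges and the bond orders are of Wiberg's kind, in the IAO basis, at B3LYP-D3(BJ)/def2-SVP. The saddle structure carries a C3-N5 bond order of 0.69 at the transition state and an N8-C6 bond order of 0.71. The departing nitrogen pair carries an N5-N8 bond order of 2.21, and the other azo unit carries an N11-N10 bond order of 1.83. The ring bonds at C3 show a C3-N10 bond order of 1.02 and a C3-C9 bond order of 1.06. Those at C6 show a C6-N11 bond order of 1.04 and a C6-C1 bond order of 1.08. How far have the two breaking bonds come? C3-N5 has covered 23% of the way to its product bond order, and N8-C6 has covered 22% of the way to its product bond order. The two breaking bonds have made 23% of their change in bond order on average. The blind forecast that the transition state would be early holds: the transition state is early.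

The two bonds can also be compared with each other. At the transition state, C3-N5 and N8-C6 are about equally far along, and along the path C3-N5 and N8-C6 change together. Of the stretching of the two breaking bonds in the imaginary mode, C3-N5 makes up 48%. The bridgehead C3 has 0.14 e on C3 at the reactant end of the path and 0.15 e on C3 at the transition state. The atom N5 has -0.08 e on N5 at the reactant end of the path and -0.05 e on N5 at the transition state.

Energies come next. Here the level is ωB97M-V/def2-TZVP//B3LYP-D3(BJ)/def2-SVP in the gas phase, energies are told in free energy (low modes after Grimme, 1 atm) and a barrier is measured from the minimum at the reactant end of the path, save where something else is named. Across the whole step the calculation gives a -65.8 kcal/mol reaction energy in free energy (low modes after Grimme, 1 atm) between the minima at the two ends of the path at ωB97M-V/def2-TZVP//B3LYP-D3(BJ)/def2-SVP in the gas phase. The saddle point itself stands at a barrier that comes to 1.4 kcal/mol in free energy (low modes after Grimme, 1 atm) above the minimum at the reactant end of the path at ωB97M-V/def2-TZVP//B3LYP-D3(BJ)/def2-SVP in the gas phase. The blind forecast of 22.0 kcal/mol for the barrier in free energy (low modes after Grimme, 1 atm) above the minimum at the reactant end of the path at ωB97M-V/def2-TZVP//B3LYP-D3(BJ)/def2-SVP in the gas phase turned out 20.6 kcal/mol too high.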